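Start with what the drawing can vouch for: `CCO[C:8](=O)[O:9]/[C:3](C)=[CH:1]\[C:2](CC)=[O:7]>>CCO[C:8](=O)[O:7]/[C:2](CC)=[CH:1]\[C:3](C)=[O:9]`. C8 is a carbonyl carbon that carries an ethoxy group and O9. O9 sits on C3, which also carries a methyl group and a double bond to C1. C1 is joined to C2, and C2 bears an ethyl group and a double bond to O7. Across the arrow, O7-C8 forms and O9-C8 breaks. C2-C1 rises to a double bond, C3-O9 rises to a double bond, O7-C2 drops to a single bond and C1-C3 drops to a single bond.

The step drawn here, read from left to right, is a 1,5-shift of an acyl group between the two oxygens of an enol ester of a 1,3-dicarbonyl compound.

How high is the barrier, then? And before any figure is accepted: which kind of energy is meant, and counted from where? What follows is electronic energy at ωB97M-V/def2-TZVP on geometries from B3LYP-D3(BJ)/def2-SVP in the gas phase wherever nothing else is named, with each barrier counted from the reactant at its lowest located minimum. On that footing, the saddle point stands at a barrier of 20.6 kcal/mol in electronic energy above the reactant at its lowest located minimum at ωB97M-V/def2-TZVP//B3LYP-D3(BJ)/def2-SVP in the gas phase.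

Is a bare electronic energy enough? A sceptic asks next about the vibrations. Once they enter, the calculation arrives at a barrier of 19.7 kcal/mol in electronic energy with zero-point energy above the reactant at its lowest located minimum at ωB97M-V/def2-TZVP//B3LYP-D3(BJ)/def2-SVP in the gas phase.

What of the enthalpy? The enthalpy of activation is the heat that must be taken up at constant pressure to carry a mole of reactant to the transition state. For this step the figure is a barrier of 19.4 kcal/mol in enthalpy above the reactant at its lowest located minimum at ωB97M-V/def2-TZVP//B3LYP-D3(BJ)/def2-SVP in the gas phase. At the geometry level, going from electronic energy to enthalpy at B3LYP-D3(BJ)/def2-SVP in the gas phase lowers the barrier, counted from the reactant at its lowest located minimum, by 1.2 kcal/mol.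

And the free energy, with every mode treated as harmonic? Here the saddle point comes out at a barrier of 20.3 kcal/mol in free energy (harmonic, 1 atm) above the reactant at its lowest located minimum at ωB97M-V/def2-TZVP//B3LYP-D3(BJ)/def2-SVP in the gas phase. At the geometry level, going from electronic energy to free energy (harmonic, 1 atm) at B3LYP-D3(BJ)/def2-SVP in the gas phase moves the barrier, counted from the reactant at its lowest located minimum, by 0.3 kcal/mol, which counts as about the same.

Does the handling of the low modes matter? With that handling changed, the calculation has a barrier of 20.2 kcal/mol in free energy (low modes after Grimme, 1 atm) above the reactant at its lowest located minimum at ωB97M-V/def2-TZVP//B3LYP-D3(BJ)/def2-SVP in the gas phase.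

One choice is still open, the standard state. The harmonic treatment then yields a barrier of 20.3 kcal/mol in free energy (harmonic, 1 M) above the reactant at its lowest located minimum at ωB97M-V/def2-TZVP//B3LYP-D3(BJ)/def2-SVP in the gas phase. The other treatment of the low modes yields a barrier of 20.2 kcal/mol in free energy (low modes after Grimme, 1 M) above the reactant at its lowest located minimum at ωB97M-V/def2-TZVP//B3LYP-D3(BJ)/def2-SVP in the gas phase.

Now the zero of the count. Every figure so far starts from the reactant at its lowest located minimum. What if the count starts at the minimum that the path itself reaches at its reactant end? From that point the saddle point stands at a barrier of 17.5 kcal/mol in electronic energy above the minimum at the reactant end of the path at ωB97M-V/def2-TZVP//B3LYP-D3(BJ)/def2-SVP in the gas phase.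

Where does the step lead? The path has a reaction energy in electronic energy between the minima at the two ends of the path at ωB97M-V/def2-TZVP//B3LYP-D3(BJ)/def2-SVP in the gas phase that comes to 1.0 kcal/mol. The step carries a reaction energy in electronic energy between the minima at the two ends of the path at B3LYP-D3(BJ)/def2-SVP in the gas phase that comes to 0.7 kcal/mol.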